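`CCC[C:6]1=[C:9](C(F)(F)F)[CH2:2][S:8](=O)(=O)[CH2:3]1`

Look at the bonds C2-S8 and C3-S8 in `CCC[C:6]1=[C:9](C(F)(F)F)[CH2:2][S:8](=O)(=O)[CH2:3]1>>CCC[C:6]([C:9](C(F)(F)F)=[CH2:2])=[CH2:3].O=[S:8]=O`: what becomes of them, and which bonds are new on the right? The step drawn here, read from left to right, is a cheletropic loss of sulfur dioxide from a 3-sulfolene to a diene.

What do you have on the left? The molecule `CCC[C:6]1=[C:9](C(F)(F)F)[CH2:2][S:8](=O)(=O)[CH2:3]1` is a five-membered ring, running C6, C9, C2, S8, C3 and back to C6. S8 carries two oxygens, each by a double bond, and its ring neighbours are the methylene carbons C2 and C3. C6 and C9 are joined by the ring's double bond. What sits on those two carbons? C6 bears a propyl chain, and C9 bears a trifluoromethyl group. And on the right? You find two separate molecules: the diene `[CH2:3]=[C:6](CCC)[C:9](=[CH2:2])C(F)(F)F` and sulfur dioxide, `O=[S:8]=O`. C2-S8 breaks and C3-S8 breaks, which takes S8 with its two oxygens out of the ring. No bond appears between atoms that were unbonded on the left. C2-C9 rises to a double bond, and C6-C3 rises to a double bond, which makes C2 and C3 the two methylene ends of the diene. C9-C6 drops to a single bond, the link between the diene's two double bonds.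

By reaction energy is meant the difference between the separate, relaxed molecules of the two sides; the energies are electronic, in the gas phase; the two levels differ in how the energy is computed, not in the structures: the geometries are those of B3LYP-D3(BJ)/def2-SVP. This step's reaction energy is 2.8 kcal/mol at B3LYP/def2-SVP and 10.1 kcal/mol at B3LYP-D3(BJ)/def2-SVP; that is a shift of +7.3 kcal/mol. Among the 493 steps counted for this class, the same change of level shifts the reaction energy by +7.6 kcal/mol in the median, by +6.3 kcal/mol to +10.1 kcal/mol in eight of ten; among those counted, this step lies inside that span. For a further step of this class, add 7.6 kcal/mol to the value at B3LYP/def2-SVP, and the result estimates that step's reaction energy at B3LYP-D3(BJ)/def2-SVP, give or take 2.5 kcal/mol, that span's farthest reach from its median; that margin is on the change of level alone. Applied to this step, the rule turns 2.8 kcal/mol into 10.4 kcal/mol (plus 7.6 kcal/mol), against 10.1 kcal/mol at B3LYP-D3(BJ)/def2-SVP, 0.3 kcal/mol away, inside the margin. This step's reaction energy is better taken from ωB97M-V/def2-TZVP, which on the same geometries gives +18.4 kcal/mol.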